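Start with what sits on the reacting carbons in `OC/[C:7](=[CH:6]\COC[CH:2]=[CH2:3])[CH:8]=[CH2:9]>>OC[C:7]1=[CH:8][CH2:9][CH2:3][C@H:2]2COC[C@@H:6]21`. C7 carries a hydroxymethyl group, and C6, next to it, carries the methylene that begins the tether. From that methylene the chain runs through the ether oxygen and a second methylene to C2, so three atoms link C6 to C2. C8 bears only hydrogen, and C9 and C3 are bare methylene ends.

As drawn, from left to right, this step is an intramolecular Diels-Alder reaction.

Two bonds form, C6-C2 and C9-C3. C2-C3 drops to a single bond. C6-C7 and C8-C9 each drop to a single bond, and C7-C8 rises to a double bond. The product has a five-membered ring holding the oxygen, fused to a six-membered carbon ring. At the saddle point the ring fusion is trans.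

From the structures alone the forecaster reasoned that neither partner carried a group strong enough to pull the barrier down. The forecaster thought that the cost would lie mainly in bending both partners into place. The short tether should help by holding the reacting ends close. The forecaster judged that a trans fusion of these two rings would add cost at the saddle point and in the product. A barrier somewhat above that of a plain intramolecular closure was expected, and the reaction energy should be a little less favourable than in a case free of that cost. The forecaster argued that swapping pi bonds for new single bonds should release energy, and that the new ring framework and the lost diene conjugation would take part of it back.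

For the numbers that follow, energies are given in electronic energy at ωB97M-V/def2-TZVP//B3LYP-D3(BJ)/def2-SVP in the gas phase and a barrier is counted from the reactant at its lowest located minimum, unless something else is named. The step has to clear a barrier of 25.5 kcal/mol at ωB97M-V/def2-TZVP//B3LYP-D3(BJ)/def2-SVP in the gas phase, in electronic energy, above the reactant at its lowest located minimum. The blind forecast of 29.0 kcal/mol for the barrier in electronic energy above the reactant at its lowest located minimum at ωB97M-V/def2-TZVP//B3LYP-D3(BJ)/def2-SVP in the gas phase proved 3.5 kcal/mol too high.

Anyone planning around such a number wants to see how much hangs on the method. On the geometries optimised at B3LYP-D3(BJ)/def2-SVP, the saddle point's and those of the minima on both sides, the barrier in electronic energy above the reactant at its lowest located minimum in the gas phase comes to 22.6 kcal/mol at B3LYP-D3(BJ)/def2-SVP, 26.1 kcal/mol at B3LYP/6-31G(d), 22.0 kcal/mol at B3LYP-D3(BJ)/6-31G(d) and 25.5 kcal/mol at ωB97M-V/def2-TZVP. Two of those values are worth setting against the first in that list. With B3LYP-D3(BJ)/def2-SVP as the reference, B3LYP/6-31G(d)//B3LYP-D3(BJ)/def2-SVP gives a barrier, counted from the reactant at its lowest located minimum, that is 3.5 kcal/mol higher, in electronic energy in the gas phase. With B3LYP-D3(BJ)/def2-SVP as the reference, B3LYP-D3(BJ)/6-31G(d)//B3LYP-D3(BJ)/def2-SVP moves the barrier, counted from the reactant at its lowest located minimum, by no more than 0.6 kcal/mol, in electronic energy in the gas phase: the two values count as about the same.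

The last thing to vary is the solvent around the molecule. Going from the gas phase to a conductor-like polarizable continuum model of toluene at B3LYP-D3(BJ)/def2-SVP, in electronic energy, moves the barrier, counted from the reactant at its lowest located minimum, by 0.3 kcal/mol: the two values count as about the same; going from the gas phase to the SMD (solvation model based on density) continuum model of toluene at B3LYP-D3(BJ)/def2-SVP, in electronic energy, moves the barrier, counted from the reactant at its lowest located minimum, by 0.0 kcal/mol: the two values count as about the same. Going from the gas phase to a conductor-like polarizable continuum model of acetonitrile at B3LYP-D3(BJ)/def2-SVP, in electronic energy, moves the barrier, counted from the reactant at its lowest located minimum, by 0.5 kcal/mol: the two values count as about the same; going from the gas phase to the SMD (solvation model based on density) continuum model of acetonitrile at B3LYP-D3(BJ)/def2-SVP, in electronic energy, moves the barrier, counted from the reactant at its lowest located minimum, by 0.3 kcal/mol: the two values count as about the same.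

Where the step leads is the last question. The path ends with a reaction energy of -44.3 kcal/mol at ωB97M-V/def2-TZVP//B3LYP-D3(BJ)/def2-SVP in the gas phase, in electronic energy, between the minima at the two ends of the path. Its geometry method gives a reaction energy of -40.7 kcal/mol at B3LYP-D3(BJ)/def2-SVP in the gas phase, in electronic energy, between the minima at the two ends of the path. The two species show a reaction energy of -39.2 kcal/mol at ωB97M-V/def2-TZVP//B3LYP-D3(BJ)/def2-SVP in the gas phase, in electronic energy, between the reactant and the product, each at its lowest located minimum. The blind forecast of -32.0 kcal/mol for the reaction energy in electronic energy between the reactant and the product, each at its lowest located minimum at ωB97M-V/def2-TZVP//B3LYP-D3(BJ)/def2-SVP in the gas phase proved 7.2 kcal/mol too high.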